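In `Br[C:6]#[N+:7][O-:8]` the carbon C6 carries a bromine and is joined to N7, which bears the formal positive charge next to the anionic oxygen O8. In `O=C[C:1](Br)=[CH2:4]` the alkene carbon C1 carries both a bromine and the aldehyde group, while C4 is an unsubstituted methylene end. The product `O=C[C@@:1]1(Br)[C:6](Br)=[N:7][O:8][CH2:4]1` requires two new bonds: C6-C1 forms and O8-C4 forms. The reacting atoms make up a ring of five atoms at the transition state, where the aldehyde's carbonyl group lies s-cis to the reacting double bond beside it.

The forecaster reasoned that the conjugated aldehyde would help the alkene interact with the dipole. It went on to mistake the carbon end of the dipole for its nucleophilic end, which in a nitrile oxide is the oxygen, and reasoned that the methylene carbon should be the electrophilic site of the enal. Because of that mistake about the dipole, the forecaster took the drawn orientation for an electronic mismatch; it also expected the fully substituted carbon to be hard to approach. The forecaster concluded that both effects would put the barrier above that of a plain terminal alkene. For the reaction energy the forecaster expected a strong release from trading two pi bonds for two sigma bonds. It thought that the fully substituted carbon, the neighbouring bromines and the lost conjugation of the aldehyde would take some of this back.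

A convention comes before any energy: the level is ωB97M-V/def2-TZVP//B3LYP-D3(BJ)/def2-SVP in the gas phase and the energies are given in electronic energy, unless something else is named; a barrier is counted from the separated molecules. For this saddle point the calculation gives a barrier in electronic energy above the separated molecules at ωB97M-V/def2-TZVP//B3LYP-D3(BJ)/def2-SVP in the gas phase that comes to 10.8 kcal/mol. The blind forecast of 16.0 kcal/mol for the barrier in electronic energy above the separated molecules at ωB97M-V/def2-TZVP//B3LYP-D3(BJ)/def2-SVP in the gas phase lies 5.2 kcal/mol over the calculated value. Across the whole step the computed result is a reaction energy of -52.4 kcal/mol in electronic energy between the separate, relaxed molecules of the two sides at ωB97M-V/def2-TZVP//B3LYP-D3(BJ)/def2-SVP in the gas phase. On that quantity, the blind forecast of -42.0 kcal/mol for the reaction energy in electronic energy between the separate, relaxed molecules of the two sides at ωB97M-V/def2-TZVP//B3LYP-D3(BJ)/def2-SVP in the gas phase lies 10.4 kcal/mol over the calculated value.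

The starting point of the count is the next choice. The two partners form a complex, and from it the same saddle point has a barrier in electronic energy above the complex of the two partners at ωB97M-V/def2-TZVP//B3LYP-D3(BJ)/def2-SVP in the gas phase that comes to 14.3 kcal/mol. At the level of the geometries, counted from the complex of the two partners the barrier in electronic energy at B3LYP-D3(BJ)/def2-SVP in the gas phase is 5.7 kcal/mol higher than counted from the separated molecules. One caution: in a basis of this size each partner borrows the other's basis functions once the two are close, which lowers the complex and the transition state by a few kcal/mol against the separated molecules (basis-set superposition).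

The level of theory is the second choice: on the geometries optimised at B3LYP-D3(BJ)/def2-SVP, the saddle point's and those of the minima on both sides, the barrier in electronic energy above the separated molecules in the gas phase comes to 6.0 kcal/mol at B3LYP-D3(BJ)/def2-SVP, 11.8 kcal/mol at B3LYP/6-31G(d), 3.8 kcal/mol at B3LYP-D3(BJ)/6-31G(d), 6.6 kcal/mol at PBE0-D3(BJ)/def2-SVP and 10.8 kcal/mol at ωB97M-V/def2-TZVP. Taken one by one, set against B3LYP-D3(BJ)/def2-SVP, B3LYP/6-31G(d)//B3LYP-D3(BJ)/def2-SVP raises the barrier, counted from the separated molecules, by 5.8 kcal/mol, both in electronic energy in the gas phase. With the dispersion correction in that basis, set against B3LYP-D3(BJ)/def2-SVP, B3LYP-D3(BJ)/6-31G(d)//B3LYP-D3(BJ)/def2-SVP lowers the barrier, counted from the separated molecules, by 2.2 kcal/mol, both in electronic energy in the gas phase. For the other functional, set against B3LYP-D3(BJ)/def2-SVP, PBE0-D3(BJ)/def2-SVP//B3LYP-D3(BJ)/def2-SVP moves the barrier, counted from the separated molecules, by 0.6 kcal/mol, which counts as about the same, both in electronic energy in the gas phase.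

The medium comes at the end. For acetonitrile, going from the gas phase to a conductor-like polarizable continuum model of acetonitrile at B3LYP-D3(BJ)/def2-SVP, in electronic energy, raises the barrier, counted from the separated molecules, by 3.5 kcal/mol; going from the gas phase to the SMD (solvation model based on density) continuum model of acetonitrile at B3LYP-D3(BJ)/def2-SVP, in electronic energy, raises the barrier, counted from the separated molecules, by 2.5 kcal/mol. For toluene, going from the gas phase to a conductor-like polarizable continuum model of toluene at B3LYP-D3(BJ)/def2-SVP, in electronic energy, raises the barrier, counted from the separated molecules, by 1.8 kcal/mol; going from the gas phase to the SMD (solvation model based on density) continuum model of toluene at B3LYP-D3(BJ)/def2-SVP, in electronic energy, raises the barrier, counted from the separated molecules, by 1.3 kcal/mol.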